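`c1cc([C@@H:1]2[C@@H:7]3[CH:11]=[CH:4][C@@H:3]([CH:5]=[CH:10]3)[CH2:6]2)co1`

The bonds to break are C7-C1 and C3-C6, in the step `c1cc([C@@H:1]2[C@@H:7]3[CH:11]=[CH:4][C@@H:3]([CH:5]=[CH:10]3)[CH2:6]2)co1>>[cH:4]1[cH:11][cH:7][cH:10][cH:5][cH:3]1.c1cc([CH:1]=[CH2:6])co1`.

As drawn, from left to right, this step is a retro-Diels-Alder loss of an alkene from a bicyclooctadiene to an arene.

What is the molecule on the left? It is a bicyclic hydrocarbon frame that carries a furan ring. C7 and C3 are its bridgeheads, and three bridges of two carbons join them: C11 and C4 with a double bond between them, C10 and C5 with a double bond between them, and C1 and C6 with a single bond between them.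

What stands on the right? C7, C3 and the four carbons of the two unsaturated bridges make up benzene. C1 and C6 are the vinyl group of the second product, a vinylfuran.

Which bonds are new? No pair of atoms is newly bonded on the product side. C1-C6 rises to a double bond. C7-C11, C7-C10, C4-C3 and C3-C5 gain double-bond character. C11-C4 and C5-C10, drawn double on the left, become bonds of the benzene ring.

What sits at the reacting atoms? C1 carries one hydrogen and the furan ring, attached through a ring carbon that has no bond to the oxygen. C6 carries two hydrogens. C7 and C3 carry one hydrogen each.

The geometries come from B3LYP-D3(BJ)/def2-SVP and stay the same at both levels; electronic energies in the gas phase are used throughout; each reaction energy is taken between the separate, relaxed molecules of the two sides.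

This step's reaction energy is -7.3 kcal/mol at M06-2X/def2-TZVP and -3.5 kcal/mol at ωB97M-V/def2-TZVP, a shift of +3.8 kcal/mol.

Among the 149 steps counted for this class, the shift has its median at +3.3 kcal/mol; +2.9 kcal/mol to +3.8 kcal/mol holds eight of ten; among those counted, this step lies at the upper end of that span.

For a further step in this class, the reaction energy at ωB97M-V/def2-TZVP is estimated as the one at M06-2X/def2-TZVP plus 3.3 kcal/mol; the margin is 0.5 kcal/mol, that span's farthest reach from its median; it is the shift's spread that the margin measures: how near either level comes to the true value is another matter.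

On this step: -7.3 kcal/mol plus 3.3 kcal/mol gives -4.0 kcal/mol; at ωB97M-V/def2-TZVP the calculation gives -3.5 kcal/mol, a gap of 0.5 kcal/mol, inside the margin.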